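Start with what the drawings settle. `O=[C:9]1[CH2:1][C@@H:7](Br)[CH2:3]1` and `N#CC[C@H:7]1[CH2:1][C:9](=O)[CH2:3]1` are four-membered rings that carry a carbonyl group at C9, with the methylene carbons C1 and C3 as its neighbours and C7 opposite. The two differ at one atom: C7 bears bromine in the bromo member and a cyanomethyl group in the cyanomethyl member. Each ring comes apart into two molecules: `[CH2:1]=[C:9]=O` and an alkene, `[CH2:3]=[CH:7]Br` or `[CH2:3]=[CH:7]CC#N`. C1-C7 breaks and C3-C9 breaks, while C1-C9 rises to a double bond and C7-C3 rises to a double bond. The varied group therefore stands directly on a reacting atom, one that gives up a ring bond.

What has to be known? How high is each barrier? How far has each breaking bond come at the saddle point? What happens at C7 itself? And where does the step end?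

The height of the barrier comes first, and an energy needs a convention: energies are given in electronic energy at ωB97M-V/def2-TZVP//B3LYP-D3(BJ)/def2-SVP in the gas phase, unless something else is named, and a barrier is counted from the reactant at its lowest located minimum. On the barrier itself, the calculation says that from the bromo member to the cyanomethyl member the barrier in electronic energy above the reactant at its lowest located minimum at ωB97M-V/def2-TZVP//B3LYP-D3(BJ)/def2-SVP in the gas phase goes down by 2.1 kcal/mol, from 60.7 kcal/mol to 58.6 kcal/mol.

A barrier height alone leaves open what happened at the saddle points, and a sceptic goes and looks at them. The bond orders are of Wiberg's kind, in the IAO basis and the charges are IAO charges, at B3LYP-D3(BJ)/def2-SVP. The group stands on C7. The bond to ask about now is C1-C7, the ring bond that ends at C7, with C3-C9 as the bond to hold beside it. Which of the two has come further in each member? At the transition state of the bromo member, C1-C7 is further along than C3-C9, and at the transition state of the cyanomethyl member, C1-C7 is further along than C3-C9.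

How evenly do the bonds change? The synchronicity at the transition state of the bromo member, 0.64, is smaller than that at the transition state of the cyanomethyl member, 0.70.

What about the place of the saddle point on the path, and the remaining ring carbons? The transition state is central in both members, and the two members are about the same in the mean share of their change in bond order that the two breaking bonds have made, the charge on C1, the charge on C3 and the charge on C9, all at the transition state.

And the atom that carries the group, C7? The charge on C7 at the transition state of the bromo member, -0.13 e, is more negative than that at the transition state of the cyanomethyl member, -0.02 e.

Where does the step end? In the calculation, the reaction energy in electronic energy between the separate, relaxed molecules of the two sides at ωB97M-V/def2-TZVP//B3LYP-D3(BJ)/def2-SVP in the gas phase for the bromo member, 27.3 kcal/mol, and that for the cyanomethyl member, 26.9 kcal/mol, are about the same.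

One check remains: what do the two barriers come to at the level of the geometries? The barrier in electronic energy above the reactant at its lowest located minimum at B3LYP-D3(BJ)/def2-SVP in the gas phase for the bromo member, 53.8 kcal/mol, and that for the cyanomethyl member, 53.5 kcal/mol, are about the same.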